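For the step `O(c1cc(/[CH:5]=[CH:2]/C(=O)c2occc2)c(cc1)OC)C.o1[cH:1][cH:8][cH:9][cH:6]1>>COc1cc(c(OC)cc1)[C@@H:5]1[C@@H:6]2[CH:9]=[CH:8][C@@H:1](O2)[C@H:2]1C(c1occc1)=O`, how high is the barrier and how long are the two forming bonds at the saddle point?

In the substrate, C5 carries the dimethoxyphenyl ring and C2 carries the carbonyl of the furyl ketone, and C5-C2 is the alkene. In the furan, C1 and C6 flank the ring oxygen, and C8 and C9 lie between them. On the product side C5-C6 forms, C2-C1 forms, C5-C2, C6-C9 and C8-C1 fall to single bonds and C9-C8 becomes a double bond, and the oxygen bridges C1 and C6.

In kind, the step is a Diels-Alder reaction.

The forecaster had the drawings, the changing bonds, the method and what was asked, and no number. The forecaster judged furan a poor diene because the reaction would sacrifice its aromatic stabilisation. It expected the ketone to activate the alkene by lowering its acceptor orbital. It thought the dimethoxyphenyl ring on C5 would donate into that acceptor and reduce its electrophilicity. It also thought this conjugation would be partly lost on reaction. The forecaster expected the furyl ring of the ketone to make the carbonyl a slightly weaker acceptor. It reasoned that these effects would raise the barrier relative to a simple vinyl ketone. The forecaster assumed that dispersion between the rings would noticeably lower the electronic barrier in the gas phase.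

For the geometry, the forecaster reasoned that the ketone would polarise the alkene and make C5 the electrophilic end. It expected the nucleophilic carbon C6 of the furan to bond there with priority, giving C5-C6 as the shorter forming bond. It thought the aryl donor at C5 would temper the difference between the two bonds.

The source of both energies and geometries is OrbMol v2, which is a neural network potential. The potential stands in for ωB97M-V/def2-TZVPD. A small network trained on similar steps at the potential's target DFT level corrected geometries and energies alike.

Values are gas-phase electronic energy, counted from the separated molecules.

For the height of the step, the calculation arrives at an activation barrier of 18.8 kcal/mol. The blind guess of 20.0 kcal/mol for the barrier lay 1.2 kcal/mol too high. The overall step comes with a -9.8 kcal/mol reaction energy between the separated, relaxed molecules of both sides. The path started from one starting conformer.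

Now the geometry. The new bonds stand as C5-C6 at 1.56 Å at the path's product end and C2-C1 at 1.57 Å at the product end. The charges and the Wiberg bond orders stem from GFN2-xTB. The ring bonds of the furan show a C6-C9 bond order of 1.26 in the transition state, a C9-C8 bond order of 1.57 and a C8-C1 bond order of 1.31. The alkene has a C5-C2 bond order of 1.37. The forming bonds have a C5-C6 bond order of 0.43 and a C2-C1 bond order of 0.31.

Their lengths answer the second part of the question, beginning with C5-C6 measuring 2.00 Å in the transition structure. The forecast of 2.05 Å for C5-C6 was 0.05 Å too long. The other new bond appears as C2-C1 at 2.20 Å at the saddle. The forecast of 2.36 Å for C2-C1 turned out 0.16 Å too long. The carbonyl group on the alkene lies away from the diene (exo), and the other approach is not told here.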